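`F/[CH:7]=[CH:1]/[CH:3]=[CH2:8].CC(C)[CH:5]=[O:4]>>CC(C)[C@H:5]1[C@@H:7](F)[CH:1]=[CH:3][CH2:8][O:4]1`

`F/[CH:7]=[CH:1]/[CH:3]=[CH2:8].C1CC1[CH:5]=[O:4]>>F[C@@H:7]1[CH:1]=[CH:3][CH2:8][O:4][C@@H:5]1C1CC1`

The two reactions shown share their class: either one, taken from left to right as drawn, is a hetero-Diels-Alder reaction of a diene with a heterodienophile.

The isopropyl member and the cyclopropyl member have the same diene on the left-hand side: a chain of four carbons, C7, C1, C3 and C8, with fluorine on C7 and double bonds at C7-C1 and C3-C8. Its partner in each member is an aldehyde, with a double bond between C5 and O4. The right-hand side of each member is a single molecule, a six-membered ring of C5, C7, C1, C3, C8 and O4. Two bonds form: C7-C5 and C8-O4. Three double bonds are gone: C7-C1, C3-C8 and C5-O4 each drops to a single bond. C1-C3, single on the left-hand side, rises to a double bond. The one group changed between the members is the substituent on C5, an isopropyl group in the isopropyl member and a cyclopropyl group in the cyclopropyl member. On the left-hand side it is bonded directly to C5, the aldehyde carbon, an atom whose bonds change. On the right-hand side it is bonded to that same atom, now a ring carbon joined to C7 and O4, at one end of the new C7-C5 bond.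

Gas phase and electronic energy are common to the four reaction energies; at neither level is a structure relaxed again: reactants and products stand as optimised at B3LYP-D3(BJ)/def2-SVP; a difference of 1.0 kcal/mol or less is too close to call; above that, the lower reaction energy is the more negative or less positive one; one definition serves both members: right-hand side less left-hand side, taken between the separate, relaxed molecules of the two sides.

At M06-2X/def2-TZVP, -27.5 kcal/mol is computed as the reaction energy of the isopropyl member, -24.0 kcal/mol as that of the cyclopropyl member; the difference comes to 3.5 kcal/mol, and the lower value belongs to the isopropyl member.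

The reaction energies at ωB97M-V/def2-TZVP are -27.4 kcal/mol (the isopropyl member) and -24.4 kcal/mol (the cyclopropyl member): a difference of 3.0 kcal/mol, and the isopropyl member lies lower.

The difference, the cyclopropyl member's reaction energy less the isopropyl member's, is what a formal exchange would cost or give: the cyclopropyl member's reaction forwards together with the isopropyl member's backwards.

Between M06-2X/def2-TZVP and ωB97M-V/def2-TZVP the shifts in reaction energy are +0.1 kcal/mol for the isopropyl member, -0.4 kcal/mol for the cyclopropyl member; the difference was +3.5 kcal/mol and becomes +3.0 kcal/mol: a change of 0.5 kcal/mol.

For 527 pairs from 530 reactions of the class, this change of level shifts a reaction energy by 0.7 kcal/mol and the difference within a pair by 0.2 kcal/mol, median sizes; in eight pairs out of ten the difference changes by at most 0.5 kcal/mol; ranking is possible at M06-2X/def2-TZVP for 373 pairs: at ωB97M-V/def2-TZVP the ranking comes out the same in 354, opposite in none, too close to call in 19; this pair was itself counted.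

In the case of one more pair from this class, the difference at M06-2X/def2-TZVP serves as the estimate at ωB97M-V/def2-TZVP, to within 0.5 kcal/mol eight times out of ten; of the 373 ranked pairs the ranking survives in 354; for a single reaction energy the median shift is 0.7 kcal/mol, two times the difference's 0.2 kcal/mol or more; agreement between the two settings is counted; the accuracy of either level is a separate matter.

The rule, applied to this pair, misses by 0.5 kcal/mol, within the 0.5 kcal/mol allowed; the ranking is the same both times: the isopropyl member lies lower at M06-2X/def2-TZVP and at ωB97M-V/def2-TZVP.

How often such an estimate holds was counted on some computed cases of the class; for further cases it may hold less often.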